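`Fc1ccccc1CC[S@H+:3][SiH2-:2]`

Student: What happens to H3 in this adduct when it moves from sulfur to silicon?

Tutor: Let us start at the reactant end of the path, where every bond stands as drawn, and read the structures slowly. The step is `Fc1ccccc1CC[S@H+:3][SiH2-:2]>>Fc1ccccc1CC[S:3][SiH3:2]`. On the left sits `Fc1ccccc1CC[SH+:3][SiH2-:2]`. Follow the chain from the benzene ring, which carries a fluorine on the carbon next to the chain: two methylene groups lead to S3. That sulfur is joined to the chain, to H3 and to Si2, and it bears a positive formal charge. Si2 bears a negative formal charge and is joined to S3 and to its own two hydrogens. On the right sits `Fc1ccccc1CC[S:3][SiH3:2]`. There S3 is joined to the chain and to Si2 and has no formal charge, and Si2 is joined to S3 and has no formal charge, with the former H3 as its third hydrogen.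

As drawn, from left to right, this step is a shift of a hydrogen from sulfur to silicon in the Lewis adduct of a silylene with a single thiol molecule, the second half of the insertion into the S-H bond, computed in the gas phase.

Now compare the two drawings atom by atom. Si2-H3 forms and S3-H3 breaks. The ring, its fluorine and the chain are drawn alike on both sides, and Si2-S3 is drawn as a single bond on both sides. So there are three atoms to watch: H3, S3 and Si2. A drawing gives us the two ends, and for the path between them we turn to the calculation.

Two conventions come in here. Unless the sentence names something else, read every energy as electronic energy at B3LYP-D3(BJ)/def2-SVP in the gas phase and every barrier as measured from the minimum at the reactant end of the path. Also, by bond order is meant the Wiberg bond order in the IAO basis.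

How far does H3 stand from Si2 and from S3 on the way up? 46% of the way along the stretch of the path in which the bonds change, the electronic energy at B3LYP-D3(BJ)/def2-SVP in the gas phase lies 13.6 kcal/mol above the minimum at the reactant end of the path; Si2-H3 measures 1.77 Å (bond order 0.37), S3-H3 measures 1.50 Å (0.61).

Where does the transition state lie? The transition state lies at 59% of the stretch of the path in which the bonds change. Judged by how far the bond changes have come at the transition state, 56% on average (under 40% early, over 60% late), the transition state is central; the per cent of the stretch says where it lies on the way, which is another measure. As for the shape of the profile, the path runs in one stage.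

How high is the pass? The calculation gives a 14.2 kcal/mol barrier at B3LYP-D3(BJ)/def2-SVP in the gas phase, in electronic energy, above the minimum at the reactant end of the path. Beside it stands an 18.1 kcal/mol barrier at ωB97M-V/def2-TZVP//B3LYP-D3(BJ)/def2-SVP in the gas phase, in electronic energy, above the minimum at the reactant end of the path.

And where do Si2-H3 and S3-H3 stand on the way down? 91% of the way along the stretch of the path in which the bonds change, the electronic energy at B3LYP-D3(BJ)/def2-SVP in the gas phase lies 8.8 kcal/mol above the minimum at the reactant end of the path; Si2-H3 measures 1.52 Å (bond order 0.84), S3-H3 measures 1.96 Å (0.14). From the point at 91% of that stretch the energy has 52.7 kcal/mol yet to fall to the minimum at the product end of the path. For the step as drawn, the computed figure is a -43.9 kcal/mol reaction energy at B3LYP-D3(BJ)/def2-SVP in the gas phase, in electronic energy, between the minima at the two ends of the path.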